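`CC(C)(C)[C:5](=[CH2:1])[CH2:2][O:9][C:7](C)=[S:6]`

Six atoms form the ring in which the bonds change: S6, C7, O9, C2, C5 and C1, taken in turn around it, with the new bond between C1 and S6 closing it. The reaction as drawn is `CC(C)(C)[C:5](=[CH2:1])[CH2:2][O:9][C:7](C)=[S:6]>>CC(C)(C)[C:5]([CH2:1][S:6][C:7](C)=[O:9])=[CH2:2]`. The step drawn here, read from left to right, is a concerted [3,3] rearrangement of an O-allylic thiono compound to the S-allylic thiolo compound.

On the left, S6 is doubly bonded to C7, which also carries a methyl group and is singly bonded to O9. O9 is joined to the methylene carbon C2, and C2 is joined to C5, which bears a tert-butyl group and is doubly bonded to the terminal methylene carbon C1. On the right, S6 is bonded to C1, C7 is doubly bonded to O9, and the carbon-carbon double bond runs from C5 to C2. Reading the two sides against each other, S6-C1 forms and O9-C2 breaks. C7-O9 rises to a double bond and S6-C7 drops to a single bond. C2-C5 rises to a double bond and C5-C1 drops to a single bond. The tert-butyl group on C5 and the methyl group on C7 stand outside the ring. In the calculation the transition state holds these six reacting atoms in a chair.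

What the drawing leaves open concerns the path: its height, the place of its summit, and how the making of S6-C1 and the breaking of O9-C2 are spaced along it. Two conventions apply to what comes. The level here is B3LYP-D3(BJ)/def2-SVP in the gas phase and the kind of energy electronic energy, save where another is named; a barrier is measured from the minimum at the reactant end of the path. The bond orders are of Wiberg's kind, in the IAO basis.

The atoms to watch along the path are S6 and C1, which end up bonded, and O9 and C2, which part. At 2% of the stretch of the path in which the bonds change the electronic energy at B3LYP-D3(BJ)/def2-SVP in the gas phase is 17.8 kcal/mol above the minimum at the reactant end of the path, with S6-C1 at 2.83 Å (bond order 0.05), O9-C2 at 1.51 Å (0.84).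

Where does the transition state lie? The transition state is reached at 33% of the stretch of the path in which the bonds change. How high does it stand? The calculation gives a barrier of 27.7 kcal/mol at B3LYP-D3(BJ)/def2-SVP in the gas phase, in electronic energy, above the minimum at the reactant end of the path. A second computed value stands beside it, a barrier of 32.5 kcal/mol at ωB97M-V/def2-TZVP//B3LYP-D3(BJ)/def2-SVP in the gas phase, in electronic energy, above the minimum at the reactant end of the path. The path has a single stage.

Which of the two bonds has come further at that saddle point, S6-C1 or O9-C2? O9-C2 is further along than S6-C1 at the transition state. Does the transition state count as early, central or late? At the transition state the two forming and breaking bonds stand, on average, at 40% of their change in bond order; under 40% counts as early and over 60% as late, so it is central; the per cent of the stretch measures something else, the place on the way. Do S6-C1 and O9-C2 change together or one after the other? Along the path O9-C2 changes before S6-C1. Placed on the stretch, O9-C2 reaches half of its change at 31% of the stretch of the path in which the bonds change, and then S6-C1 reaches half of its change at 51% of that stretch.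

S6, C1, O9 and C2 come up again toward the close of the stretch. At 98% of the stretch of the path in which the bonds change the electronic energy at B3LYP-D3(BJ)/def2-SVP in the gas phase is 5.1 kcal/mol above the minimum at the reactant end of the path, with S6-C1 at 1.97 Å (bond order 0.89), O9-C2 at 2.55 Å (0.03). From the point at 98% of that stretch the energy has 16.3 kcal/mol yet to fall to the minimum at the product end of the path. For the step as drawn the calculation finds a -11.2 kcal/mol reaction energy at B3LYP-D3(BJ)/def2-SVP in the gas phase, in electronic energy, between the minima at the two ends of the path.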